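The ring in which the bonds change has five atoms, and the reaction as drawn shows which: `CC(=O)/[CH:6]=[N+:5](/C)[O-:9].CN(C)C(=O)[C:3]#[N:4]>>CC(=O)[C@H:6]1[N:5](C)[O:9][C:3](C(=O)N(C)C)=[N:4]1`. C6, N5 and O9 come from the first molecule, C3 and N4 from the second. The step drawn here, read from left to right, is a 1,3-dipolar cycloaddition of a nitrone to a cyano group. Two bonds form, C6-N4 and O9-C3, and they close the ring. C6-N5 drops to a single bond. N4-C3 is drawn triple on the left and double on the right. The formal charges drawn on N5 and O9 are gone in the product, the acetyl group stays on C6, and the dimethylamide group stays on C3.

Between these two ends lies one saddle point. How high is it? And how many different numbers can be quoted as its barrier, each of them correct? An answer needs a convention: unless something else is named, an energy here is an electronic energy at ωB97M-V/def2-TZVP on geometries from B3LYP-D3(BJ)/def2-SVP in the gas phase and a barrier is counted from the separated molecules. On that convention the calculation places the step at a barrier of 12.4 kcal/mol above the separated molecules, in electronic energy at ωB97M-V/def2-TZVP//B3LYP-D3(BJ)/def2-SVP in the gas phase.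

Zero-point energy is the first term to bring in, and with it the step has a barrier of 13.2 kcal/mol above the separated molecules, in electronic energy with zero-point energy at ωB97M-V/def2-TZVP//B3LYP-D3(BJ)/def2-SVP in the gas phase. Going from electronic energy to electronic energy with zero-point energy at B3LYP-D3(BJ)/def2-SVP in the gas phase moves the barrier, counted from the separated molecules, by 0.8 kcal/mol: the two values count as about the same. The enthalpy comes next, with a barrier of 12.8 kcal/mol above the separated molecules, in enthalpy at ωB97M-V/def2-TZVP//B3LYP-D3(BJ)/def2-SVP in the gas phase. Going from electronic energy to enthalpy at B3LYP-D3(BJ)/def2-SVP in the gas phase moves the barrier, counted from the separated molecules, by 0.4 kcal/mol: the two values count as about the same.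

What happens at the step to the free energy? The harmonic treatment yields a barrier of 26.3 kcal/mol above the separated molecules, in free energy (harmonic, 1 atm) at ωB97M-V/def2-TZVP//B3LYP-D3(BJ)/def2-SVP in the gas phase. Going from electronic energy to free energy (harmonic, 1 atm) at B3LYP-D3(BJ)/def2-SVP in the gas phase raises the barrier, counted from the separated molecules, by 13.9 kcal/mol.

The soft vibrations are the next point to examine. The treatment of low modes after Grimme gives each vibration an entropy between that of a harmonic oscillator and that of a free rotor, closer to the rotor the softer the vibration, while zero-point energy and enthalpy stay harmonic. Treated in this way, the saddle point carries a barrier of 27.1 kcal/mol above the separated molecules, in free energy (low modes after Grimme, 1 atm) at ωB97M-V/def2-TZVP//B3LYP-D3(BJ)/def2-SVP in the gas phase.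

The standard state remains as the final choice. With the harmonic treatment, the change of standard state brings a barrier of 24.4 kcal/mol above the separated molecules, in free energy (harmonic, 1 M) at ωB97M-V/def2-TZVP//B3LYP-D3(BJ)/def2-SVP in the gas phase. With the low modes after Grimme, the same change brings a barrier of 25.2 kcal/mol above the separated molecules, in free energy (low modes after Grimme, 1 M) at ωB97M-V/def2-TZVP//B3LYP-D3(BJ)/def2-SVP in the gas phase.

Where does the step lead, once the ring has closed? The path ends with a -17.1 kcal/mol reaction energy between the minima at the two ends of the path, in electronic energy at ωB97M-V/def2-TZVP//B3LYP-D3(BJ)/def2-SVP in the gas phase. The same path has a -10.1 kcal/mol reaction energy between the minima at the two ends of the path, in electronic energy at B3LYP-D3(BJ)/def2-SVP in the gas phase.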